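What does this small molecule go through when it rearranges: how high is the barrier, and in what sequence do its bonds change?

Let us begin with the drawing: `C[CH:7](C)[C@H:5](N)[C@@H:2](N)[OH:3]>>C[CH:7](C)[C@@H:2](N)[C@H:5](N)[OH:3]`. On the left, C2 carries an amino group and the hydroxyl oxygen O3. Its neighbour C5 carries a second amino group and an isopropyl group, whose central carbon is C7. On the right, C2 carries its amino group and C7, while C5 carries its amino group and O3. Comparing the two sides, C2-C7 forms, C5-O3 forms, C5-C7 breaks and C2-O3 breaks. The hydroxyl group and the isopropyl group trade places across the carbon-carbon bond that joins the two amino-bearing carbons.

What might one expect from these structures alone? The forecaster judged the step to be nearly thermoneutral, so the transition state should sit central between the two ends. The forecaster mistakenly argued that the carbon-oxygen bond at C2 would be weaker than the carbon-carbon bond at C5 (the carbon-oxygen bond is the stronger by dissociation energy, though easier to break heterolytically). It reasoned that the amino group on C2 could ease the departure of the oxygen. C2-O3 should therefore loosen first, and C5-C7 would stretch only once the oxygen had bridged. The path should thus run in two stages, the oxygen moving and then the alkyl group. The forecaster also reasoned that breaking two bonds at once should be costly, and that the carbon-carbon cleavage would weigh heaviest in the barrier.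

Now to the calculation, walking from the reactant end toward the product end. Unless something else is named, an energy here is an electronic energy at B3LYP-D3(BJ)/def2-SVP in the gas phase, and a barrier is counted from the minimum at the reactant end of the path. The bond orders are of Wiberg's kind, in the IAO basis. On the climb, watch C5-C7 and C2-O3: at 26% of the stretch of the path in which the bonds change the electronic energy at B3LYP-D3(BJ)/def2-SVP in the gas phase is 66.1 kcal/mol above the minimum at the reactant end of the path, with C2-C7 at 2.49 Å (bond order 0.04), C5-O3 at 2.37 Å (0.03), C5-C7 at 1.99 Å (0.73), C2-O3 at 1.94 Å (0.59).

Where does the transition state lie? The transition state lies at 51% of the stretch of the path in which the bonds change. The blind forecast that the transition state would be central holds: judged by how far the bond changes have come at the transition state, 50% on average (under 40% early, over 60% late), the transition state is central; the per cent of the stretch says where it lies on the way, which is another measure.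

How high does that saddle point stand? The calculation arrives at a barrier in electronic energy above the minimum at the reactant end of the path at ωB97M-V/def2-TZVP//B3LYP-D3(BJ)/def2-SVP in the gas phase that comes to 97.6 kcal/mol. Beside it comes a barrier in electronic energy above the minimum at the reactant end of the path at B3LYP-D3(BJ)/def2-SVP in the gas phase that comes to 93.0 kcal/mol. The blind forecast of 50.0 kcal/mol for the barrier in electronic energy above the minimum at the reactant end of the path at B3LYP-D3(BJ)/def2-SVP in the gas phase came out 43.0 kcal/mol too low.

Do the bonds change all at once or one after the other? Along the path C2-O3 changes before C5-O3, and along the path C2-C7 lags behind C5-C7. Turning to the breaking pair, C2-O3 is half changed at 34% of the stretch of the path in which the bonds change, and C5-C7 is half changed at 41% of that stretch. The blind forecast that C2-O3 would change before C5-C7 along the path has the numbers leaning in its favour: they put C2-O3 ahead, though not by enough on every measure for a firm call. For the overall shape, the forecast that the path would run in two stages does not hold: the path runs in one stage.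

Now take C2-C7 and C5-O3: at 100% of the stretch of the path in which the bonds change the electronic energy at B3LYP-D3(BJ)/def2-SVP in the gas phase is 25.4 kcal/mol above the minimum at the reactant end of the path, with C2-C7 at 1.71 Å (bond order 0.89), C5-O3 at 1.64 Å (0.82), C5-C7 at 2.52 Å (0.01), C2-O3 at 2.45 Å (0.02). At 100% of that stretch the path is not yet at its end: the energy there lies 25.8 kcal/mol above the minimum at the product end of the path. The step has a -0.4 kcal/mol reaction energy in electronic energy between the minima at the two ends of the path at B3LYP-D3(BJ)/def2-SVP in the gas phase.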